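Which groups sit at the reacting atoms? Read the left side of `O=c1[nH]c([NH2:5])[cH:4]o1>>O=c1[nH]c([NH3+:5])[c-:4]o1`: the amino nitrogen N5 stands on a ring carbon, and the neighbouring ring carbon, C4, bears H4 and the ring oxygen.

Sorted by what happens to the bonds, this step stands with steps that start from one molecule, from two public data sets, recomputed alike, in which likewise a hydrogen-nitrogen bond forms and a carbon-hydrogen bond breaks. Membership goes by the changing bonds and by which of them share an atom, not by what else the molecule bears; the largest member has 9 non-hydrogen atoms.

What is the reactant as a whole? It is one neutral molecule built on a five-membered ring of one oxygen, one nitrogen and three carbons. The ring nitrogen bears a hydrogen, and the carbon between that nitrogen and the ring oxygen carries a carbonyl oxygen.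

Which hydrogen travels, and between which atoms? N5 bears two hydrogens of its own in the reactant, and H4 is the one hydrogen on C4. N5 and C4 are both bonded to the ring carbon that carries the amino group, and H4 passes from C4 to N5 across that shared neighbour. C4-H4 breaks and N5-H4 forms in the same step.

What is new in the product? In `[NH3+:5]c1[c-:4]oc(=O)[nH]1`, N5 bears three hydrogens and a formal positive charge, and C4 bears no hydrogen and a formal negative charge.

Electronic energies in the gas phase, barriers from the minimum at the reactant end of the path; both levels on geometries from B3LYP-D3(BJ)/def2-SVP.

Between B3LYP-D3(BJ)/def2-SVP and ωB97M-V/def2-TZVP this step's barrier moves by +0.4 kcal/mol: from 81.8 kcal/mol to 82.2 kcal/mol. In its class, 223 steps computed alike, the same change comes to -0.8 kcal/mol in the median and to between -2.2 kcal/mol and +1.9 kcal/mol in eight of ten: this step lies inside that span. The class moves by -0.8 kcal/mol in the median, by less than its allowance; on a single step the median may help or not; for a next step computed alike expect the barrier at ωB97M-V/def2-TZVP within 2.7 kcal/mol of its barrier at B3LYP-D3(BJ)/def2-SVP plus the class's median: eight of ten or more of the counted steps lay inside. This step's own barriers, 81.8 kcal/mol at B3LYP-D3(BJ)/def2-SVP and 82.2 kcal/mol at ωB97M-V/def2-TZVP, differ by 0.4 kcal/mol; adding the median gives 81.0 kcal/mol and leaves 1.2 kcal/mol: within the allowance; for this one step adding the median widens the miss. The 223 steps counted include this step.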